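Two new bonds have to be made in `COC(=O)[CH:5]=[N+:8]=[N-:4].CN(C)[CH:9]=[CH2:1]>>COC(=O)[C@H:5]1[N:8]=[N:4][C@@H:9](N(C)C)[CH2:1]1`: C5-C1 and N4-C9. Nothing is cleaved outright. C5-N8 drops to a single bond, and C1-C9 drops to a single bond. Both sides of the arrow show a double bond between N8 and N4.

Start with the structures on the left. In `COC(=O)[CH:5]=[N+:8]=[N-:4]`, C5 carries one hydrogen and the methyl ester group and is doubly bonded to N8, which bears a formal positive charge; N8 is doubly bonded to the terminal N4, which bears a formal negative charge. In `[CH2:1]=[CH:9]N(C)C`, C9 carries one hydrogen and the dimethylamino group, and C1 is the methylene end of the alkene. The two ends of the three-atom chain, C5 and N4, are the atoms that take up new partners, and the two alkene carbons are those partners. The drawn product `COC(=O)[C@@H:5]1[CH2:1][C@H:9](N(C)C)[N:4]=[N:8]1` gives the pairing: C5, the ester-bearing carbon, is joined to the methylene end C1, and N4 is joined to C9, the carbon with the dimethylamino group. Three atoms from one molecule and two from the other close a ring of five atoms in the product, running C5, N8, N4, C9, C1. The formal charges on N8 and N4 are gone as drawn, and the ring holds one nitrogen-nitrogen double bond. The ester group remains on C5 and the dimethylamino group remains on C9, both outside the ring. C5 and C9 are stereocentres in the product as drawn. Both new bonds belong to the same step. At its saddle point the reacting atoms form a ring of five atoms, with the ester carbonyl group s-cis to the reacting C5-N8 double bond.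

How high is this saddle point?

Each number in a solvent rests on single points at the gas-phase geometries, in electronic energy at B3LYP-D3(BJ)/def2-SVP, and is set against the gas phase; the barrier is counted from the complex of the two partners; up to 0.5 kcal/mol counts as about the same. For this step the calculation finds a barrier of 24.4 kcal/mol in the gas phase. Acetonitrile lowers the barrier by 0.5 kcal/mol in the conductor-like model and lowers it by 1.0 kcal/mol in SMD: the first counts as about the same as in the gas phase. Toluene lowers the barrier by 0.2 kcal/mol in the conductor-like model and lowers it by 0.7 kcal/mol in SMD: the first counts as about the same as in the gas phase. Acetonitrile and toluene leave the barrier about where the other does, 0.3 kcal/mol apart, both in the conductor-like model. The charges are IAO charges. The labelled atoms are C5, N8 and N4 of the diazo ester and C9 and C1 of the alkene; at them C5-C1 and N4-C9 form, while C5-N8 and C1-C9 drop to single bonds. At the transition state the labelled atoms bear 0.32 e less charge, signs aside, than at the reactant end of the path. Take 100 steps computed alike whose labelled atoms bear over 0.10 e less charge, signs aside, at the transition state: acetonitrile in the conductor-like model lowers the barrier in 31 of them, leaves it about the same in 37 and raises it in 32; this step is among the 37 with about the same barrier; in SMD acetonitrile lowers this step's barrier.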